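The drawing of the step tells what sits on each reacting carbon: `c1cncc(/[C:6](=[CH:2]\COC[CH:4]=[CH2:8])[CH:1]=[CH2:9])c1>>c1cncc([C:6]2=[CH:1][CH2:9][CH2:8][C@@H:4]3COC[C@@H:2]32)c1`. The step drawn here, read from left to right, is an intramolecular Diels-Alder reaction.

C6 carries a pyridine ring, joined through a ring carbon that does not touch the nitrogen. C2 and C4 each carry one hydrogen and one end of a short link of three atoms: a methylene, an ether oxygen and a second methylene. C9 and C8 are bare methylene ends. The reactant is a single open-chain molecule with three carbon-carbon double bonds outside the pyridine ring: C1-C9 and C2-C6, joined through the C6-C1 single bond, and C4-C8 at the far end of the ether link.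

Two bonds form, C2-C4 and C9-C8. No bond is drawn as breaking. C1-C9, C2-C6 and C4-C8 each drops to a single bond, and C6-C1 rises to a double bond. The product is again a single molecule, now with two new rings: a six-membered all-carbon ring and a five-membered ring that holds the ether oxygen. C2 and C4 are the two carbons these rings share, and each is now a stereocentre bearing one hydrogen. C9 and C8 end up as neighbouring ring methylene groups. At the saddle point the fusion of the two rings at C2-C4 is cis.

Both reaction energies are differences between the reactant and the product, each at its lowest located minimum, product side less reactant side; the geometries, the harmonic frequencies and the energies all come from one level, B3LYP-D3(BJ)/def2-SVP in the gas phase; in this class one molecule becomes another. In electronic energy the reaction energy is -39.5 kcal/mol, with zero-point energy -35.5 kcal/mol: this step's correction comes to +4.0 kcal/mol. Zero-point energy is what vibrations hold even at absolute zero; the number of molecules stays the same, so no free motion is traded for vibration: the correction comes from vibrations that have grown stiffer or softer. Over 14,077 computed steps of every class in which one molecule becomes another (up to 26 non-hydrogen atoms), the middle one of the corrections is 0.0 kcal/mol; four in five stay between -0.9 kcal/mol and +1.8 kcal/mol; without a class to go by, the estimate is the electronic reaction energy itself, give or take 1.8 kcal/mol. Among 360 counted steps of this class the median correction is +4.1 kcal/mol; +3.6 kcal/mol to +4.6 kcal/mol holds four in five; this step lies inside that range. Knowing the class sharpens the estimate: add 4.1 kcal/mol to the electronic reaction energy of a further step to reach the one with zero-point energy, margin 0.5 kcal/mol, that range's farthest reach from its median; a margin here is on the correction alone, not on the reaction energy's own accuracy. Here the rule by the count of molecules leaves -39.5 kcal/mol as it stands, and the calculation gives -35.5 kcal/mol: a gap of 4.0 kcal/mol, outside that rule's margin of 1.8 kcal/mol. With the class's median instead, -39.5 kcal/mol plus 4.1 kcal/mol makes -35.4 kcal/mol, 0.1 kcal/mol away from the computed -35.5 kcal/mol, inside the class's margin of 0.5 kcal/mol; of the two the class's rule lands nearer.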